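Which bonds have to be made and broken in `Cc1cn[c:4]([O:1]/[CH:8]=[N:3]/C)nc1>>Cc1cn[c:4]([N:3](C)[CH:8]=[O:1])nc1`? The step drawn here, read from left to right, is a Chapman rearrangement. You have to form C4-N3 and break C4-O1. What is the reactant? A pyrimidine, that is, a six-membered ring with two nitrogens, carrying a methyl group on one ring carbon. The ring carbon opposite that methyl group is C4, which stands between the two ring nitrogens and bears O1. O1 is joined to C8, a carbon with one hydrogen, and C8 is double-bonded to N3, which bears a methyl group of its own. What does the product look like? N3 holds three carbons: C4, C8 and its methyl group. O1-C8 rises to a double bond and C8-N3 drops to a single bond, giving a formyl group on N3. The zero of every barrier is the reactant at its lowest located minimum; one level serves throughout, B3LYP-D3(BJ)/def2-SVP, and the energies are electronic; nothing was optimised in a solvent model: the gas-phase geometries are kept, and the energy in such a model is computed on them as they are. From the gas phase to a conductor-like polarizable continuum model of toluene this step's barrier goes from 35.3 kcal/mol to 34.6 kcal/mol; that makes a shift of -0.7 kcal/mol. Looking at all 151 counted steps of this class, the same change of medium shifts the barrier by -1.1 kcal/mol in the median, and by -1.9 kcal/mol to -0.6 kcal/mol in eight of ten; this step belongs to those counted and lies within that span. For a further step that belongs to this class, to get the barrier in the conductor-like model of toluene, take 1.1 kcal/mol off the one in the gas phase; the margin that goes with the estimate is 0.8 kcal/mol, the farthest that the span runs from its median; the margin is on the shift alone, not on how true the continuum model is; the margin of this class is larger than half of its median shift (0.8 kcal/mol against 1.1 kcal/mol): in eight of ten counted steps the barrier shifts the same way, by -1.9 kcal/mol at one end and -0.6 kcal/mol at the other. On the present step 35.3 kcal/mol less 1.1 kcal/mol comes out at 34.2 kcal/mol; the barrier computed in the conductor-like model of toluene is 34.6 kcal/mol, and that leaves 0.4 kcal/mol, inside the margin; with nothing taken off the gap would be 0.7 kcal/mol.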